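`C/[N:2]=[N+:3](\C)[N-:8]c1c(F)c(F)c(F)c(F)c1F.Br[C:1]#[CH:4]>>C[N:2]1[N:3](C)[N:8](c2c(F)c(F)c(F)c(F)c2F)[C:1](Br)=[CH:4]1`

`C/[N:2]=[N+:3](\C)[N-:8]C(=O)C(F)(F)F.Br[C:1]#[CH:4]>>C[N:2]1[N:3](C)[N:8](C(=O)C(F)(F)F)[C:1](Br)=[CH:4]1`

The two reactions drawn here belong to one class: read from left to right, each is a 1,3-dipolar cycloaddition of an azimine to an alkyne.

Between the two structures a single thing changes: the group on N8, which is a pentafluorophenyl ring in the pentafluorophenyl member and a trifluoroacetyl group in the trifluoroacetyl member. The ring is attached to N8 through one of its six carbons and carries fluorine on each of the other five. The trifluoroacetyl group is attached through its carbonyl carbon, which also bears a trifluoromethyl group. The rest of the drawing is common to both members. The azimine is an open chain of three nitrogens, N2, N3 and N8: N2 bears a methyl group and is double-bonded to N3, N3 bears a second methyl group and a formal positive charge, and N8 bears a formal negative charge. The alkyne has a triple bond between C1, which carries bromine, and C4, which carries hydrogen. Two bonds form: N2-C4 and N8-C1. No bond breaks as drawn; N2-N3 drops to a single bond and C4-C1 drops to a double bond. The changed group sits directly on N8, an atom that gains a bond, and none of its own bonds changes as drawn. Each product is a neutral five-membered ring of N2, N3, N8, C1 and C4, with methyl groups on N2 and N3, the changed group on N8, bromine on C1, and a double bond between C1 and C4.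

The level and the medium stay the same throughout: B3LYP-D3(BJ)/def2-SVP, in the gas phase; either member's barrier starts from the separated molecules; no structure is optimised anew for the other kind of energy: geometries and harmonic frequencies are those of B3LYP-D3(BJ)/def2-SVP; which barrier is the lower is said only for gaps over 1.0 kcal/mol; a free energy here means 298.15 K and an ideal gas at 1 atm for every molecule; the free energy, unlike the electronic energy, counts that two separate molecules give up free motion to reach one saddle point.

The pentafluorophenyl member's barrier stands at 11.8 kcal/mol and the trifluoroacetyl member's at 7.8 kcal/mol in electronic energy, a gap of 4.0 kcal/mol with the trifluoroacetyl member as the lower.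

The pentafluorophenyl member comes to a barrier of 24.2 kcal/mol in free energy, the trifluoroacetyl member to one of 20.5 kcal/mol; the trifluoroacetyl member's is the lower by 3.7 kcal/mol.

The change from electronic energy to free energy moves the pentafluorophenyl member's barrier by +12.4 kcal/mol and the trifluoroacetyl member's by +12.7 kcal/mol; the gap, the trifluoroacetyl member's barrier less the pentafluorophenyl member's, goes from -4.0 kcal/mol to -3.7 kcal/mol: a move of 0.3 kcal/mol.

For the 532 pairs counted in this class, which 359 reactions make up, 13.1 kcal/mol is the median size of a barrier's move and 0.5 kcal/mol that of a gap's; eight of ten gaps move by 1.0 kcal/mol or less; 355 of the pairs have a gap that is called in electronic energy: in free energy the order is kept in 315 of these, turned round in 1 and too close to call in 39; this pair is among those counted.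

For a further pair of this class, carry the gap over from electronic energy to free energy unchanged and allow 1.0 kcal/mol, which covers eight cases of ten; against a gap's 0.5 kcal/mol, a barrier's own median move is 13.1 kcal/mol: twice as much or more; none of these numbers says how accurate the harmonic treatment is.

This pair's gap moves by 0.3 kcal/mol, within the allowance of 1.0 kcal/mol; and the order stands: the lower barrier is the trifluoroacetyl member's in electronic energy and in free energy.

How often such an estimate holds was counted on some computed cases of the class; for further cases it may hold less often.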